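Bonds to make in `CC[C:5]#[N+:3][N-:4]C.C1CC1[N:2]=[CH2:8]>>CC[C:5]1=[N:3][N:4](C)[CH2:8][N:2]1C1CC1`: C5-N2 and N4-C8, two new ones. Nothing breaks outright as drawn. C5-N3 is drawn triple on the left and double on the right, and N2-C8 drops to a single bond. As drawn, from left to right, this step is a 1,3-dipolar cycloaddition of a nitrile imine to an imine.

Reading the partners off the drawing: in `CC[C:5]#[N+:3][N-:4]C`, C5 carries the ethyl group and stands at one end of the chain C5, N3, N4. N3 has the formal plus charge, and N4 has the formal minus charge and the methyl group. In `[CH2:8]=[N:2]C1CC1`, N2 carries the cyclopropyl group and C8 is a methylene end. So C5 pairs with N2 and N4 pairs with C8: each end of the three-atom chain ends up on one end of the imine double bond. The ethyl and methyl groups stay where they are, and the three-membered ring on N2 stays closed in the product.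

The saddle point and the minima on both sides were optimised at B3LYP-D3(BJ)/def2-SVP in gas phase, and every other level here is a single point on those geometries. At the saddle point the reacting atoms form a ring of five atoms.

Open questions: how high is the barrier at the level of the geometries? What is the reaction energy there? And how far do those numbers differ at the other two levels?

Energies are given in electronic energy at B3LYP-D3(BJ)/def2-SVP in the gas phase, unless something else is named, and a barrier is counted from the separated molecules. Starting point: the step has a barrier of 2.5 kcal/mol in electronic energy above the separated molecules at B3LYP-D3(BJ)/def2-SVP in the gas phase. For its two sides, the calculation finds a reaction energy in electronic energy between the separate, relaxed molecules of the two sides at B3LYP-D3(BJ)/def2-SVP in the gas phase that comes to -61.8 kcal/mol.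

Next level: the same basis set, with the dispersion term left out. The saddle point now comes with a barrier of 10.7 kcal/mol in electronic energy above the separated molecules at B3LYP/def2-SVP//B3LYP-D3(BJ)/def2-SVP in the gas phase. The two sides of the step show a reaction energy in electronic energy between the separate, relaxed molecules of the two sides at B3LYP/def2-SVP//B3LYP-D3(BJ)/def2-SVP in the gas phase that comes to -53.9 kcal/mol. At B3LYP-D3(BJ)/def2-SVP, in electronic energy, the D3(BJ) dispersion term lowers the barrier, counted from the separated molecules, by 8.2 kcal/mol.

Last level: the other basis set, again with the dispersion term left out. Here the step has a barrier of 10.6 kcal/mol in electronic energy above the separated molecules at B3LYP/6-31G(d)//B3LYP-D3(BJ)/def2-SVP in the gas phase. Its two sides show a reaction energy in electronic energy between the separate, relaxed molecules of the two sides at B3LYP/6-31G(d)//B3LYP-D3(BJ)/def2-SVP in the gas phase that comes to -53.1 kcal/mol. Going from B3LYP-D3(BJ)/def2-SVP to B3LYP/6-31G(d)//B3LYP-D3(BJ)/def2-SVP, in electronic energy in the gas phase, raises the barrier, counted from the separated molecules, by 8.1 kcal/mol.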